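Start with the groups on the reacting atoms, read off `C[C:4](/[CH:3]=[N:8]/c1ccc(-c2ccoc2)cc1)=[N+:9]=[N-:2]>>C[c:4]1[cH:3][n:8](-c2ccc(-c3ccoc3)cc2)[n:2][n:9]1`: a methyl group on C4, one hydrogen on C3, and an aryl group on N8. The step drawn here, read from left to right, is a ring closure of an alpha-diazoimine to a 1,2,3-triazole. The aryl group on N8 is a benzene ring that carries a furan ring at the position opposite N8, attached through a furan carbon, and neither ring has a bond that changes in this step. N2 is the end atom of the diazo group and bears no substituent. N9, the middle atom, is bonded to C4 and N2 alone. Formally, N9 carries the plus charge and N2 the minus charge. The open chain runs N2, N9, C4, C3, N8, with C4 double-bonded to N9 and the imine double bond between C3 and N8. The two ends of that chain are the atoms that join: N8-N2 forms and is the one new bond of the step, and nothing breaks as drawn. With the product drawn in alternating bonds, C3-C4 rises to a double bond and N8-C3 and C4-N9 drop to single bonds, while N2 stays bonded to N9. The product is a neutral triazole, a five-membered ring of three nitrogens and two carbons. In it, C4 bears the methyl group, C3 its hydrogen and N8 the aryl group, while N2 and N9 bear no substituent. The formal charges on N9 and N2 are gone. Gas phase, electronic energies, barriers from the minimum at the reactant end of the path; the geometries come from B3LYP-D3(BJ)/def2-SVP. From B3LYP-D3(BJ)/def2-SVP to ωB97M-V/def2-TZVP this step's barrier goes from 6.6 kcal/mol to 8.9 kcal/mol: by +2.3 kcal/mol. Over 31 steps of the class, computed alike, that change has a median of +2.3 kcal/mol; its middle eight tenths run from +2.1 kcal/mol to +2.3 kcal/mol: this step lies at the upper edge of that span. For a next step of this class computed alike: add the class's median to the barrier at B3LYP-D3(BJ)/def2-SVP and allow for 0.2 kcal/mol: in eight of ten or more of these steps the sum lay that near the barrier at ωB97M-V/def2-TZVP. For this step too the sum came within the allowance: 8.9 kcal/mol, 0.0 kcal/mol from its barrier at ωB97M-V/def2-TZVP; taken as it is, the barrier at B3LYP-D3(BJ)/def2-SVP misses that at ωB97M-V/def2-TZVP by 2.3 kcal/mol; this step is itself among the 31 steps counted.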